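How high is the barrier in this step, `CC[CH:3]=[N+:9]=[N-:4].C[C:8]#[C:7]C(F)F>>CC[C@H:3]1[N:9]=[N:4][C:7](C(F)F)=[C:8]1C`, and what does its transition state look like?

The forecaster's first thought on seeing these structures was that C3 should be the nucleophilic end of the diazo unit and N4 the electrophilic end.

The step drawn here, read from left to right, is a 1,3-dipolar cycloaddition of a diazo compound to an alkyne.

Partner A is `CC[CH:3]=[N+:9]=[N-:4]`, which bears C3, N4 and N9, and partner B is `C[C:8]#[C:7]C(F)F`, which bears C7 and C8.

Before going on, let us read the drawing together. C3 bears an ethyl group and one hydrogen. N9 stands between C3 and N4, with the formal positive charge on N9 and the formal negative charge on N4. C8 bears a methyl group and C7 a difluoromethyl group. The product is a five-membered ring holding C3, N9, N4, C7 and C8. C3-C8 and N4-C7 are the two new bonds. C3-N9 drops to a single bond and C8-C7 drops to a double bond. C3 keeps its ethyl group and its hydrogen, and C7 and C8 keep their substituents.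

Now back to the reasoning. The forecaster reasoned that the difluoromethyl group would draw electron density away from C7 and leave C8 the richer alkyne carbon, but this is probably mistaken: such a group usually makes the far carbon, here C8, the poorer and more electrophilic one. From that doubtful premise the forecaster reasoned that C3 would attack C7 by preference. The drawn pairing of C3 with C8 should then be the less favourable one and should raise the barrier. The forecaster also reasoned that an internal alkyne would be harder to approach than a terminal one. The forecaster expected the methyl group on C8 and the ethyl group on C3 to add to the cost of joining those two carbons. From these costs it reasoned toward one figure for the barrier.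

For the geometry, the forecaster expected C3-C8 to be the more advanced bond because the carbon end should be the softer terminus. It expected N4-C7 to stay the longer of the two. The forecaster thought that the supposed electronic mismatch would keep the difference between them moderate. The forecaster judged the transition state central in view of its barrier.

Keep those points in mind while we take the calculation one question at a time.

Let us begin with the energies. The level is PBE0-D3(BJ)/def2-TZVP//B3LYP-D3(BJ)/def2-SVP in the gas phase and the energies are given in electronic energy, unless something else is named; a barrier is counted from the complex of the two partners.

As for the shape of the path, the path runs in one stage. Between its ends the calculation arrives at a reaction energy of -58.2 kcal/mol in electronic energy between the minima at the two ends of the path at PBE0-D3(BJ)/def2-TZVP//B3LYP-D3(BJ)/def2-SVP in the gas phase.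

The frontier orbitals are worth a look here. The gap from the HOMO of partner A to the LUMO of partner B at B3LYP-D3(BJ)/def2-SVP, 6.0 eV, is smaller than the gap from the HOMO of partner B to the LUMO of partner A at B3LYP-D3(BJ)/def2-SVP, 6.6 eV.

What does a surrounding medium do to the climb? Going from the gas phase to the SMD (solvation model based on density) continuum model of acetonitrile at B3LYP-D3(BJ)/def2-SVP, in electronic energy, lowers the barrier, counted from the complex of the two partners, by 1.1 kcal/mol. Going from the gas phase to the SMD (solvation model based on density) continuum model of toluene at B3LYP-D3(BJ)/def2-SVP, in electronic energy, moves the barrier, counted from the complex of the two partners, by 0.3 kcal/mol, which counts as about the same.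

Now to the height of the climb itself, with the medium set aside again. Here keeping the structures of the saddle point and of the minima on both sides as B3LYP-D3(BJ)/def2-SVP gave them, the barrier in electronic energy above the complex of the two partners in the gas phase is 16.7 kcal/mol at B3LYP-D3(BJ)/def2-SVP, 17.6 kcal/mol at B3LYP/6-31G(d), 15.5 kcal/mol at B3LYP-D3(BJ)/6-31G(d), 18.9 kcal/mol at ωB97X-D/def2-SVP and 15.3 kcal/mol at PBE0-D3(BJ)/def2-TZVP. The blind forecast of 20.0 kcal/mol for the barrier in electronic energy above the complex of the two partners at PBE0-D3(BJ)/def2-TZVP//B3LYP-D3(BJ)/def2-SVP in the gas phase lies 4.7 kcal/mol over the calculated value.

So how far apart do the reacting atoms stand at the saddle point? The optimised structure has C3-C8 measuring 2.27 Å at the transition state. The forecast of 2.22 Å for C3-C8 is 0.05 Å shorter than the calculated value and counts as a hit.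

The second new bond comes out with N4-C7 measuring 2.34 Å. The forecast of 2.45 Å for N4-C7 is 0.11 Å longer than the calculated value and counts as a hit.

For a yardstick, the computed structure at the far end of the path has C3-C8 measuring 1.50 Å at the product end of the path and N4-C7 measuring 1.42 Å.

Distances are one measure, and electrons give another. By bond order is meant the Wiberg bond order in the IAO basis, by charge the IAO charge, at B3LYP-D3(BJ)/def2-SVP.

The saddle point carries C3-C8 with a bond order of 0.29 at the transition state and N4-C7 with a bond order of 0.23. The bonds already present in the reactants appear as C3-N9 with a bond order of 1.31, C8-C7 with a bond order of 2.50 and N9-N4 with a bond order of 2.30.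

Put as progress, C3-C8 has covered 29% of the way to its product bond order, and N4-C7 has covered 21% of the way to its product bond order. The two forming bonds have made 25% of their change in bond order on average. For the balance of the two, the calculation assigns a synchronicity of 0.83 at the transition state.

The blind forecast that the transition state would be central does not hold: the transition state is early.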